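`C[S@@:1](=[O:5])[C:8]1(c2ccc(C#N)cc2)CC[CH2:3]1`

Here is the drawing, and with it the bonds to be made and broken, H3-O5, H3-C3 and C8-S1: `C[S@@:1](=[O:5])[C:8]1(c2ccc(C#N)cc2)CC[CH2:3]1>>C[S:1][OH:5].N#Cc1ccc([C:8]2=[CH:3]CC2)cc1`. The step drawn here, read from left to right, is a sulfoxide syn elimination.

What do you have on the left? One molecule, a sulfoxide. Its sulfur, S1, carries a methyl group, the oxygen O5 through a drawn double bond, and the carbon C8, and the drawing marks S1 as a stereocentre. C8 belongs to a four-membered carbon ring, a cyclobutane, whose other members are C3 and two further methylene carbons. Besides S1 and its two ring neighbours, C8 carries a para-cyanophenyl group, and you will find no hydrogen on it. C3 stands next to C8 in the ring and carries H3 and one further hydrogen.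

What happens to H3? It passes from C3 to O5: the H3-C3 bond breaks and the H3-O5 bond forms. And the sulfur? The C8-S1 bond breaks.

What do you have on the right? Two molecules. One is a sulfenic acid, with S1 bound to the methyl group and to O5, and O5 bound to the former H3; the bond between sulfur and oxygen, drawn double on the left, is drawn single here. The other is a cyclobutene, in which C3-C8 rises to a double bond, and C3 carries one hydrogen.

The structures are the gas-phase ones throughout, and a solvent model is laid on them in single-point calculations; every barrier here is an electronic energy at B3LYP-D3(BJ)/def2-SVP; barriers are heights above the reactant at its lowest located minimum. For this step a barrier of 24.1 kcal/mol in a conductor-like polarizable continuum model of acetonitrile stands beside one of 23.2 kcal/mol in the SMD (solvation model based on density) continuum model of acetonitrile, and the shift is -0.9 kcal/mol. Among the steps counted for the class, 117 in all, this change of model moves the barrier by -0.7 kcal/mol in the median; -1.0 kcal/mol to -0.4 kcal/mol covers eight of ten steps; this step, itself counted, lies within that span. With a further step of the class in view, the barrier in the conductor-like model of acetonitrile less 0.7 kcal/mol serves as the estimate of the one in the SMD model of acetonitrile, in most cases within 0.3 kcal/mol, the span's greatest distance from the median; the margin takes up the spread of the shift: how near a continuum model comes to a real solvent is another matter. With this step's own numbers the rule reads 24.1 kcal/mol less 0.7 kcal/mol, or 23.4 kcal/mol; in the SMD model of acetonitrile the calculation finds 23.2 kcal/mol; the two lie 0.2 kcal/mol apart, inside the margin; without the 0.7 kcal/mol of the rule the gap is 0.9 kcal/mol.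

How often such an estimate holds was counted on some computed cases of the class; for further cases it may hold less often.

On the same geometries the more reliable ωB97M-V/def2-TZVP puts this step's gas-phase barrier 15.4 kcal/mol higher than B3LYP-D3(BJ)/def2-SVP does.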